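A: Take a first glance at the structures, and the step reads like this: `C[C:8]([O:2][C@@H:1](c1ccc(Br)cc1)[CH:9]=[CH2:3])=[CH2:4]>>C[C:8](=[O:2])[CH2:4][CH2:3]/[CH:9]=[CH:1]/c1ccc(Br)cc1`.

B: What comes to mind on seeing that?

A: The forecaster thought at once of a concerted process through one cyclic transition state of six atoms. As drawn, from left to right, this step is a Claisen-type [3,3]-sigmatropic rearrangement of an allyl vinyl or allyl aryl ether, sulfide or amine.

B: Which bonds does the drawing commit us to?

A: C4-C3 forms and O2-C1 breaks. C8-O2 rises to a double bond and C1-C9 rises to a double bond. C4-C8 drops to a single bond and C9-C3 drops to a single bond. The bromophenyl group stands on C1, and the methyl group stands on C8. In the product the aryl ring is attached to the double bond between C1 and C9.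

B: What did the aryl group on C1 suggest?

A: The forecaster reasoned that C1 would carry partial positive and allylic-radical-like character at the transition state. It reasoned that the aryl ring would stabilize that character by conjugation.

B: And the lengths of the two changing bonds?

A: The forecaster inferred that this stabilization would stretch the breaking O2-C1 bond beyond an unsubstituted case. It expected C4-C3 to stay rather long as well, since the new bond should form later in an aryl-stabilized fragmentation. The boat arrangement should add to this stretching.

B: How high should the climb be?

A: The forecaster argued that the boat would bring the ends of the forming and breaking bonds into an eclipsed relation. It expected the boat path to need noticeably more energy than the chair would.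

B: Where on the path should the transition state stand?

A: The forecaster judged that bond breaking would be further along than bond making. It concluded that the transition state would be central, since the carbon skeleton of the product should not yet be resembled.

B: Then to the calculation. What sort of point lies between the two ends?

A: The optimised saddle point has a single imaginary frequency of 307i cm-1, and the path runs in one stage. The six atoms of the reacting ring lie roughly as in the boat form of cyclohexane.

B: What moves in that mode?

A: C4-C3 makes up 48% of the stretching of the two forming and breaking bonds in the imaginary mode, and O2-C1 makes up 52% of the stretching of the two forming and breaking bonds in the imaginary mode.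

B: Start with the bond that breaks.

A: O2-C1 starts from O2-C1 at 1.42 Å at the reactant end of the path. The same bond stands at O2-C1 at 1.99 Å at the transition state, and the forecast of 2.10 Å for O2-C1 came out 0.11 Å too long, which counts as a hit.

B: And the bond that forms?

A: The new bond ends at C4-C3 at 1.53 Å at the product end of the path. The two carbons stand apart with C4-C3 at 2.61 Å at the transition state. The forecast of 2.35 Å for C4-C3 came out 0.26 Å too short.

B: Lengths aside, how does the bonding look at that point?

A: By bond order is meant the Wiberg bond order in the IAO basis, by charge the IAO charge, at B3LYP-D3(BJ)/def2-SVP. The forming bond shows a C4-C3 bond order of 0.21 at the transition state and the breaking one an O2-C1 bond order of 0.38. The new double bonds show a C8-O2 bond order of 1.35 and a C1-C9 bond order of 1.30. The old double bonds show a C4-C8 bond order of 1.53 and a C9-C3 bond order of 1.64.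

B: How far along does that put the two main bonds?

A: C4-C3 has covered 21% of the way to its product bond order, and O2-C1 has covered 60% of the way to its product bond order. The two forming and breaking bonds have made 40% of their change in bond order on average, and the calculation assigns a synchronicity of 0.52 at the transition state. On the position along the path, the blind forecast that the transition state would be central holds: the transition state is central.

B: Now the energies.

A: Unless something else is named, an energy here is an electronic energy at B3LYP-D3(BJ)/def2-TZVP on geometries from B3LYP-D3(BJ)/def2-SVP in the gas phase, and a barrier is counted from the minimum at the reactant end of the path. The whole step comes to a -24.1 kcal/mol reaction energy in electronic energy between the minima at the two ends of the path at B3LYP-D3(BJ)/def2-TZVP//B3LYP-D3(BJ)/def2-SVP in the gas phase.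

B: And the barrier itself, level by level?

A: The barrier in electronic energy above the minimum at the reactant end of the path in the gas phase, always with the saddle point and the minima on both sides as optimised at B3LYP-D3(BJ)/def2-SVP, comes to 25.0 kcal/mol at B3LYP-D3(BJ)/def2-SVP, 33.6 kcal/mol at M06-2X/def2-TZVP, 29.1 kcal/mol at PBE0-D3(BJ)/def2-SVP, 31.6 kcal/mol at ωB97X-D/def2-TZVP and 22.9 kcal/mol at B3LYP-D3(BJ)/def2-TZVP. The blind forecast of 30.0 kcal/mol for the barrier in electronic energy above the minimum at the reactant end of the path at B3LYP-D3(BJ)/def2-TZVP//B3LYP-D3(BJ)/def2-SVP in the gas phase came out 7.1 kcal/mol too high.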